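`O=C1CC[N+:2](=[CH2:8])[N-:3]1.FC(F)(F)[C:9]#[CH:4]>>O=C1CC[N:2]2[CH2:8][C:9](C(F)(F)F)=[CH:4][N:3]12`

`O=C1CC[N+:2](=[CH2:8])[N-:3]1.Br[C:9]#[CH:4]>>O=C1CC[N:2]2[CH2:8][C:9](Br)=[CH:4][N:3]12`

One class holds both reactions shown: taken from left to right as drawn, either one is a 1,3-dipolar cycloaddition of an azomethine imine to an alkyne.

The single change between the two structures is the group on C9: the trifluoromethyl member carries a trifluoromethyl group there, the bromo member a bromine atom. Two molecules stand on the left-hand side of each reaction. One is the azomethine imine `O=C1CC[N+:2](=[CH2:8])[N-:3]1`, with a positive charge on N2, a negative charge on N3, and the methylene carbon C8 double-bonded to N2. The other is a terminal alkyne with a triple bond between C9 and C4: `FC(F)(F)[C:9]#[CH:4]` in the trifluoromethyl member, `Br[C:9]#[CH:4]` in the bromo member. One molecule stands on the right-hand side: `O=C1CC[N:2]2[CH2:8][C:9](C(F)(F)F)=[CH:4][N:3]12` in the trifluoromethyl member, `O=C1CC[N:2]2[CH2:8][C:9](Br)=[CH:4][N:3]12` in the bromo member. The new bonds are C8-C9 and N3-C4, and they close a new ring of N2, C8, C9, C4 and N3. C8-N2 drops to a single bond, C9-C4 drops to a double bond, and both formal charges are gone. The changed group sits directly on C9, an atom whose bonds change: on the left-hand side on an alkyne carbon, on the right-hand side on a ring carbon joined to C8 and C4.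

Lower means more negative or less positive, and a lower member is named only where the two differ by more than 1.0 kcal/mol; structures are not part of the comparison: reactants and products are the gas-phase ones in both media; the reaction energies compared are electronic ones, from the single level B3LYP-D3(BJ)/def2-SVP; both reaction energies are defined alike: the difference between the separate, relaxed molecules of the two sides, with the left-hand side subtracted.

Taken in the gas phase, the reaction energy is -68.7 kcal/mol in the trifluoromethyl member's case and -65.8 kcal/mol in the bromo member's; the two differ by 2.9 kcal/mol, with the trifluoromethyl member the lower.

In a conductor-like polarizable continuum model of acetonitrile, -60.7 kcal/mol is computed as the reaction energy of the trifluoromethyl member, -57.8 kcal/mol as that of the bromo member: the trifluoromethyl member is lower in reaction energy by 2.9 kcal/mol.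

On paper, the bromo member's reaction forwards and the trifluoromethyl member's backwards add up to an exchange, whose energy is the bromo member's reaction energy less the trifluoromethyl member's.

As the medium changes, the trifluoromethyl member's reaction energy shifts by +8.0 kcal/mol, the bromo member's by +8.0 kcal/mol; the difference is +2.9 kcal/mol both times: unchanged to the tenth.

For this class the count runs over 263 pairs, which draw on 257 reactions: one reaction energy shifts by 5.7 kcal/mol and a pair's difference by 0.6 kcal/mol (median sizes); in eight pairs out of ten the difference changes by 1.3 kcal/mol at most; a lower member is named in the gas phase in 197 pairs; in the conductor-like model of acetonitrile that member stays lower in 179, gives way in none, and the call is too close in 18; the pairs counted for the class include this pair.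

Given a further pair from this class, take the difference as it stands in the gas phase and use that value in the conductor-like model of acetonitrile: eight pairs out of ten stay within 1.3 kcal/mol; in 179 of the 197 ranked pairs the lower member stays the same; for a single reaction energy the median shift is 5.7 kcal/mol: at least twice a difference's 0.6 kcal/mol; the counts compare one setting with the other and give no verdict on the continuum model.

In this pair the difference is the same to the tenth at both settings, within the rule's 1.3 kcal/mol; and the trifluoromethyl member keeps the lower reaction energy from the gas phase to the conductor-like model of acetonitrile.

How often such an estimate holds was counted on some computed cases of the class; for further cases it may hold less often.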